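`[RhH:5]<-1(<-[C-]#[O+])(<-[C-:3]#[O+])(<-[CH:1]([C@H](c2ccccc2)[C@H]2C(C[C@H](OC)[C@@H](C2)O)=O)=[CH2:4]1)<-[P](C1CCCCC1)(C1CCCCC1)C1CCCCC1`

A: The organic partner is a terminal alkene, C1-C4, held side-on by Rh5. C1 carries a carbon that bears a phenyl group and a cyclohexanone ring, and that ring holds a methoxy group and a hydroxy group on neighbouring carbons. Here is the step: `[RhH:5]<-1(<-[C-]#[O+])(<-[C-:3]#[O+])(<-[CH:1]([C@H](c2ccccc2)[C@H]2C(C[C@H](OC)[C@@H](C2)O)=O)=[CH2:4]1)<-[P](C1CCCCC1)(C1CCCCC1)C1CCCCC1>>[Rh:5](<-[C-]#[O+])(<-[C-:3]#[O+])(<-[P](C1CCCCC1)(C1CCCCC1)C1CCCCC1)[C@H:1]([C@H](c1ccccc1)[C@@H]1C[C@@H](O)[C@@H](OC)CC1=O)[CH3:4]`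

B: What happens here is an insertion of an alkene into a rhodium-hydrogen bond that gives the branched alkyl.

A: Where do the figures come from?

B: The source of both energies and geometries is OrbMol v2, a neural network potential.

A: Start with the metal. What sits on it?

B: At the start Rh5 bears tricyclohexylphosphine and two carbon monoxide ligands. H5 is bonded to Rh5 as well, and the alkene completes the set.

A: Which carbon takes H5?

B: In the drawing C4-H5 forms while Rh5-H5 and Rh5-C4 break. At the end of the drawing C1 holds Rh5 by a plain sigma bond, and C4 is a methyl group on C1. The phenyl group and the ring ride along untouched, and the phosphine and both carbon monoxide ligands stay on the metal.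

A: The drawing gives connections and leaves the geometry open. How does the alkene lie against the bond it enters?

B: The alkene starts turned across the bond from Rh5 to H5 and must line up on the way.

A: How far has the hydrogen travelled at the saddle point?

B: Before the step Rh5-H5 is 1.55 Å, at the saddle point 1.63 Å. C4-H5 is 1.54 Å in the transition state and 1.09 Å after the step. Rh5-C4 is 2.26 Å at the saddle.

A: What about the alkene carbons, and their hold on the metal?

B: C1-C4 comes to 1.42 Å at the saddle, against 1.39 Å before the step and 1.54 Å after the step. At the saddle point Rh5-C1 comes to 2.17 Å.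

A: Which angles frame the moving hydrogen?

B: The angle C1-Rh5-H5 is 76° at the transition state. The angle Rh5-H5-C4 is 91° at the saddle.

A: Does the carbon monoxide ligand at C3 take part?

B: Before the step Rh5-C3 is 1.93 Å, at the transition state 1.89 Å. OrbMol v2 approximates ωB97M-V/def2-TZVPD; a small network taught at that level on like steps corrected its electronic energies.

A: How many ways of placing the ligands around Rh5 went into the calculation?

B: One arrangement of the ligands was computed.

A: Then give me the energies.

B: Gas-phase electronic energy is meant, measured from the first minimum. The climb to the saddle point takes a 16.9 kcal/mol barrier. The barrier comes from a single starting conformer.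

A: And the end against the start?

B: End minus start comes to 0.8 kcal/mol, and the two count as level.

A: What of the moving hydrogen in those energies?

B: Zero-point energy is left out of the electronic energies, and a hydrogen moves in this step.

A: And the rest of the cycle?

B: The earlier and later steps of the cycle were left out.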